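Two methyl groups and a chlorinated phenyl ring sit at the reacting atoms of `C[C:9]#[N+:7][CH-:3]/[C:6](C)=[N:2]/c1cccc(Cl)c1>>C[c:9]1[n:7][cH:3][c:6](C)[n:2]1-c1cccc(Cl)c1`. The step drawn here, read from left to right, is a ring closure of a C-imidoyl nitrile ylide to an imidazole.

Which atom carries what in the reactant? Its backbone is an open chain of five heavy atoms, running C9, N7, C3, C6, N2. One methyl group stands on C9, and C9 is joined to N7 by a triple bond. N7 bears the formal positive charge. Its other neighbour, C3, bears one hydrogen and the formal negative charge. C6, the next atom along the chain, bears the second methyl group and is joined to N2 by a double bond. N2, at the far end, bears the phenyl ring, and the chlorine on that ring stands meta to the nitrogen.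

Where do the two ends of the chain meet? C9 and N2 are the ends, and the reactant has no bond between them. In this step C9-N2 forms. It is the one new bond, and no bond breaks.

What happens to the bonds already present? Written with alternating single and double bonds, the product settles this. C9-N7 drops from a triple bond to a double bond. C6-N2 drops to a single bond. C3-C6, a single bond in the reactant, rises to a double bond.

What is new in the product? A closed ring of five atoms now stands there, the imidazole, and both formal charges are gone. N2 now bears C9 as a third neighbour, and C9 stands between two ring nitrogens with its methyl group.

Geometries from B3LYP-D3(BJ)/def2-SVP; on them electronic energies in the gas phase, barriers from the reactant at its lowest located minimum. -1.1 kcal/mol: by so much this step's barrier moves from B3LYP/def2-SVP, 2.4 kcal/mol, to B3LYP-D3(BJ)/def2-SVP, 1.3 kcal/mol. Its class, 42 steps computed alike, has a median of -0.9 kcal/mol for that change, with eight of ten from -1.2 kcal/mol to 0.0 kcal/mol: this step lies inside that span. A next step of this class computed alike: its barrier at B3LYP/def2-SVP plus the class's median, give or take 0.9 kcal/mol, is what to expect at B3LYP-D3(BJ)/def2-SVP: it held in eight of ten or more of these steps. For this step too the sum came within the allowance: 1.5 kcal/mol, 0.2 kcal/mol from its barrier at B3LYP-D3(BJ)/def2-SVP; taken as it is, the barrier at B3LYP/def2-SVP misses that at B3LYP-D3(BJ)/def2-SVP by 1.1 kcal/mol; this step is itself among the 42 steps counted.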